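Two bonds have to break in `C[C:8]1=[C:2](OC(F)(F)F)[CH2:4][N:1]=[N:7][CH2:6]1>>C[C:8]([C:2](OC(F)(F)F)=[CH2:4])=[CH2:6].[N:1]#[N:7]`: C4-N1 and C6-N7. The remaining changes are changes of order between atoms already bonded. C4-C2 rises to a double bond. C8-C6 rises to a double bond. C2-C8 drops to a single bond. N7-N1 rises to a triple bond.

The step drawn here, read from left to right, is a retro-Diels-Alder loss of dinitrogen from a 3,6-dihydropyridazine to a diene.

Take the starting material, `C[C:8]1=[C:2](OC(F)(F)F)[CH2:4][N:1]=[N:7][CH2:6]1`, atom by atom. It is a six-membered ring. Going round it, we meet C8, C2, C4, N1, N7 and C6, and then we are back at C8. C8 carries the methyl group and C2 carries the trifluoromethoxy group, and these two carbons share the ring double bond. C4 and C6 are the two methylene carbons, each bonded to one nitrogen. N1 and N7 are double-bonded to each other and stand between those methylene carbons. Two products leave the step: `[N:1]#[N:7]` from N1 and N7, and the diene `[CH2:6]=[C:8](C)[C:2](=[CH2:4])OC(F)(F)F`, in which C4, C2, C8 and C6 stay joined as one chain, with the methyl group on C8 and the trifluoromethoxy group on C2.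

For anyone planning to make this diene by losing nitrogen, a handful of things are open. How high is the barrier? Where along the path does the transition state lie? Do C4-N1 and C6-N7 let go together, or does one go and then the other? And how much energy lies between the two ends of the path?

Now the energies. What follows is electronic energy at B3LYP-D3(BJ)/def2-SVP in the gas phase wherever nothing else is named, with each barrier counted from the minimum at the reactant end of the path. The bond orders are of Wiberg's kind, in the IAO basis. Start with a point on the climb, and look at the two carbon-nitrogen bonds: at 25% of the stretch of the path in which the bonds change the electronic energy at B3LYP-D3(BJ)/def2-SVP in the gas phase is 10.5 kcal/mol above the minimum at the reactant end of the path, with C4-N1 at 1.78 Å (bond order 0.65), C6-N7 at 1.79 Å (0.65).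

Now for the top of the climb. Where does it come? The transition state comes at 29% of the stretch of the path in which the bonds change. Judged by how far the bond changes have come, the transition state is early. Its height is what a chemist asks for next. The step has a barrier in electronic energy above the minimum at the reactant end of the path at B3LYP-D3(BJ)/def2-SVP in the gas phase that comes to 10.8 kcal/mol. Beside it stands a barrier in electronic energy above the minimum at the reactant end of the path at ωB97M-V/def2-TZVP//B3LYP-D3(BJ)/def2-SVP in the gas phase that comes to 13.5 kcal/mol.

Next, the two breaking bonds, taken as a pair. The two ends of the ring differ: C4 is joined to C2, which carries the trifluoromethoxy group, and C6 is joined to C8, which carries the methyl group. Does that difference show in how the two bonds break? Along the path C6-N7 and C4-N1 change together. C4-N1 is half changed at 36% of the stretch of the path in which the bonds change, and C6-N7 is half changed at 36% of that stretch.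

The next stop lies beyond the transition state. What to read there is what remains of the two carbon-nitrogen bonds and where the energy stands: at 77% of the stretch of the path in which the bonds change the electronic energy at B3LYP-D3(BJ)/def2-SVP in the gas phase is 12.1 kcal/mol below the minimum at the reactant end of the path, with C4-N1 at 2.31 Å (bond order 0.11), C6-N7 at 2.32 Å (0.11). At 77% of that stretch the path is not yet at its end: the energy there lies 18.6 kcal/mol above the minimum at the product end of the path. The step has a reaction energy of -30.7 kcal/mol in electronic energy between the minima at the two ends of the path at B3LYP-D3(BJ)/def2-SVP in the gas phase. B3LYP-D3(BJ)/def2-SVP puts this step's reaction energy too high: on the same geometries ωB97M-V/def2-TZVP gives -35.9 kcal/mol.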